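Trace the step `C[C:1]1(C)[CH:9]=[CH:3][CH:8]=[C:6](F)[S:4]1>>C[C:1](C)=[CH:9]/[CH:3]=[CH:8]\[C:6](F)=[S:4]` along its path, and state where its transition state lies and how high its barrier stands. The one bond to be broken is S4-C1, and the drawing has no bond to be made between atoms that start apart. The reactant is a six-membered ring of S4, C1, C9, C3, C8 and C6. C1 is the saturated ring carbon and carries two methyl groups; C6 carries the fluorine and is bound to S4; C9, C3 and C8 carry one hydrogen each. As drawn, the ring has its double bonds at C9-C3 and C8-C6. The product is an open chain that runs from S4 through C6, C8, C3 and C9 to C1, with S4 bound to C6 alone and both methyl groups still on C1. S4-C6 rises to a double bond, C1-C9 rises to a double bond and C3-C8 rises to a double bond. C9-C3 drops to a single bond, and C8-C6 drops to a single bond. Both atoms of the broken bond thus end up in double bonds, S4 to C6 and C1 to C9.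

The step drawn here, read from left to right, is a six-electron ring opening of a 2H-thiopyran, in which the bond from sulfur to the saturated ring carbon breaks, to an open-chain thiocarbonyl compound with a cis middle double bond. Along the path the bonds change in one stage.

Two conventions apply to everything that comes next. Unless something else is named, an energy here is an electronic energy at B3LYP-D3(BJ)/def2-SVP in the gas phase and a barrier is counted from the minimum at the reactant end of the path. By bond order is meant the Wiberg bond order in the IAO basis, by charge the IAO charge.

The bond to look at on the climb is S4-C1: once 23% of the stretch of the path in which the bonds change lies behind, the electronic energy at B3LYP-D3(BJ)/def2-SVP in the gas phase has come to 10.6 kcal/mol above the minimum at the reactant end of the path; S4-C1 measures 2.17 Å (bond order 0.79). At what point of the stretch does S4-C1 reach the midpoint of its change? S4-C1 reaches half of its change at 54% of the stretch of the path in which the bonds change. Where does the transition state lie? 64% of that stretch lies before the transition state. How high does the energy stand there? The calculation gives an 18.7 kcal/mol barrier in electronic energy above the minimum at the reactant end of the path at B3LYP-D3(BJ)/def2-SVP in the gas phase. Beside it stands a 26.6 kcal/mol barrier in electronic energy above the minimum at the reactant end of the path at ωB97M-V/def2-TZVP//B3LYP-D3(BJ)/def2-SVP in the gas phase. Is this transition state early or late? Judged by how far the bond change has come at the transition state, 65% (under 40% early, over 60% late), the transition state is late; the per cent of the stretch says where it lies on the way, which is another measure.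

Past the transition state, the bond to look at is again S4-C1: once 100% of the stretch of the path in which the bonds change lies behind, the electronic energy at B3LYP-D3(BJ)/def2-SVP in the gas phase has come to 15.2 kcal/mol above the minimum at the reactant end of the path; S4-C1 measures 2.83 Å (bond order 0.08). From the point at 100% of that stretch the energy has 6.9 kcal/mol yet to fall to the minimum at the product end of the path. In the calculation the step carries a reaction energy of 8.3 kcal/mol in electronic energy between the minima at the two ends of the path at B3LYP-D3(BJ)/def2-SVP in the gas phase.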